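`F[C:8]([CH:7]=[CH2:9])=[CH2:4].COC(=O)[C:6](F)=[CH2:5]`

A fluorine atom sits on C8 of the diene `F[C:8]([CH:7]=[CH2:9])=[CH2:4]`, next to the terminus C4, whereas the other inner carbon, C7, carries hydrogen and is bonded to the terminus C9. The dienophile `COC(=O)[C:6](F)=[CH2:5]` has a fluorine atom and the ester group on C6, and C5 is a bare methylene end. Two connections are possible. On the para paths, C9-C6 and C4-C5 form, giving `COC(=O)[C@:6]1(F)[CH2:9][CH:7]=[C:8](F)[CH2:4][CH2:5]1`, with C6 and C8 opposite each other in the six-membered ring. On the meta paths, C9-C5 and C4-C6 form, giving `COC(=O)[C@@:6]1(F)[CH2:5][CH2:9][CH:7]=[C:8](F)[CH2:4]1`, with C6 and C8 separated by C4 alone. In every case C7-C8 rises to a double bond, and C9-C7, C8-C4 and C6-C5 each drop to a single bond. Each connection has an endo and an exo form, and in all four transition states the reacting atoms form a ring of six atoms, with the diene s-cis.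

The forecaster reasoned that the fluorine on C8 would donate into the diene and make C4 the more nucleophilic terminus. The forecaster expected that C4 would pair with the electron-poor carbon C5 on the para paths. The forecaster argued that the meta paths would force the doubly substituted C6 onto C4 next to the diene fluorine. The forecaster thought that both para paths would lie below both meta paths. The forecaster judged that an ester placed over the diene would let its carbonyl interact with the diene orbitals. The forecaster reasoned that the exo form would push the fluorine lone pairs toward the diene. The forecaster expected that each endo path would lie below its exo partner by a gap smaller than the gap between para and meta.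

What follows is electronic energy at ωB97M-V/def2-TZVP on geometries from B3LYP-D3(BJ)/def2-SVP in the gas phase wherever nothing else is named, with each barrier counted from the separated molecules. The blind forecast that the barriers would rise in the order the endo para path, the exo para path, the endo meta path and the exo meta path stays open: the calculation does not settle it: in rising order of the barrier in electronic energy above the separated molecules at ωB97M-V/def2-TZVP//B3LYP-D3(BJ)/def2-SVP in the gas phase: the endo meta path, 19.9 kcal/mol, and the endo para path, 19.9 kcal/mol, and the exo para path, 20.1 kcal/mol, and the exo meta path, 20.2 kcal/mol, about the same.

What do the saddle points themselves look like? The bond orders are of Wiberg's kind, in the IAO basis, at B3LYP-D3(BJ)/def2-SVP. For the para connection, the optimised structure has C9-C6 at 2.45 Å and C4-C5 at 2.10 Å at the transition state of the exo para path. C9-C6 has covered 25% of the way to its product bond order, and C4-C5 has covered 44% of the way to its product bond order. Its endo counterpart shows C9-C6 at 2.46 Å and C4-C5 at 2.08 Å at the transition state of the endo para path. C9-C6 has covered 23% of the way to its product bond order, and C4-C5 has covered 45% of the way to its product bond order. The meta connection brings the other pair of atoms into contact, and the computed geometry has C9-C5 at 2.11 Å and C4-C6 at 2.43 Å at the transition state of the exo meta path. C9-C5 has covered 43% of the way to its product bond order, and C4-C6 has covered 26% of the way to its product bond order. The remaining saddle point has C9-C5 at 2.09 Å and C4-C6 at 2.43 Å at the transition state of the endo meta path. C9-C5 has covered 44% of the way to its product bond order, and C4-C6 has covered 25% of the way to its product bond order.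

How do the barriers stand beside one another? For the two endo forms, the barrier in electronic energy above the separated molecules at ωB97M-V/def2-TZVP//B3LYP-D3(BJ)/def2-SVP in the gas phase of the endo para path and that of the endo meta path lie 0.0 kcal/mol apart, which counts as about the same. The endo para path and the endo meta path lie too close to name a winner. Within the para connection, the barrier in electronic energy above the separated molecules at ωB97M-V/def2-TZVP//B3LYP-D3(BJ)/def2-SVP in the gas phase of the exo para path and that of the endo para path lie 0.2 kcal/mol apart, which counts as about the same. Across the two connections, the barrier in electronic energy above the separated molecules at ωB97M-V/def2-TZVP//B3LYP-D3(BJ)/def2-SVP in the gas phase of the endo para path and that of the exo meta path lie 0.3 kcal/mol apart, which counts as about the same. The series as a whole spans a range of 0.3 kcal/mol between the lowest and the highest value of the barrier in electronic energy above the separated molecules at ωB97M-V/def2-TZVP//B3LYP-D3(BJ)/def2-SVP in the gas phase in the series.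

How do the two new bonds compare within each saddle point? C9-C6 at the transition state of the exo para path, 2.45 Å, is longer than C4-C5, 2.10 Å, and C4-C5 is further along than C9-C6 at the transition state of the exo para path. C9-C6 at the transition state of the endo para path, 2.46 Å, is longer than C4-C5, 2.08 Å, and C4-C5 is further along than C9-C6 at the transition state of the endo para path. In the meta connection, C4-C6 at the transition state of the exo meta path, 2.43 Å, is longer than C9-C5, 2.11 Å, and C9-C5 at the transition state of the endo meta path, 2.09 Å, is shorter than C4-C6, 2.43 Å. As for the position along the path, the transition state is early in all four paths.

The two products come next: in rising order of the reaction energy in electronic energy between the separate, relaxed molecules of the two sides at ωB97M-V/def2-TZVP//B3LYP-D3(BJ)/def2-SVP in the gas phase: the endo meta path, -49.2 kcal/mol, and the endo para path, -49.2 kcal/mol, and the exo meta path, -49.2 kcal/mol, and the exo para path, -49.2 kcal/mol, about the same.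

A second set of barriers closes the comparison. The series holds a 13.3 kcal/mol barrier in electronic energy above the separated molecules at B3LYP-D3(BJ)/def2-SVP in the gas phase on the exo para path. Beside it stands a 12.4 kcal/mol barrier in electronic energy above the separated molecules at B3LYP-D3(BJ)/def2-SVP in the gas phase on the endo para path. Next comes a 13.6 kcal/mol barrier in electronic energy above the separated molecules at B3LYP-D3(BJ)/def2-SVP in the gas phase on the exo meta path. Then comes a 12.6 kcal/mol barrier in electronic energy above the separated molecules at B3LYP-D3(BJ)/def2-SVP in the gas phase on the endo meta path.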